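Which bonds have to be made and broken, and between which labelled atoms, in the step `CCOC(=O)[CH2:2][C:6](=O)[CH:3]=[N+:1]=[N-:4]>>CCOC(=O)[CH2:2][CH:3]=[C:6]=O.[N:1]#[N:4]`? The step drawn here, read from left to right, is a Wolff rearrangement. C2-C3 has to be made, while C2-C6 and C3-N1 have to be broken: one bond forms and two break. The single molecule on the left is an ethyl ester with a chain of three carbons beyond the ester carbonyl carbon: C2, C6 and C3. C2 is a methylene carbon bearing the ester group. C6 is a ketone carbon, double-bonded to its oxygen and joined to C2 and C3. C3 bears one hydrogen and the diazo group, in which N1 carries the formal positive charge and N4 the formal negative charge. The right side holds two molecules. One is a ketene that carries the ester group on C2, and C2 passes from C6 to C3. In this ketene, C3 keeps its one hydrogen, and C6-C3 rises to a double bond. C6 now has two double bonds, one to C3 and one to oxygen, and bears no further group. The other molecule is dinitrogen, built from N1 and N4, which are joined by a double bond as drawn in the diazo group and by a triple bond in the product. All energies are electronic energies in the gas phase; the geometries come from B3LYP-D3(BJ)/def2-SVP and stay the same at both levels; by reaction energy is meant the difference between the separate, relaxed molecules of the two sides. This step's reaction energy is -21.1 kcal/mol at B3LYP-D3(BJ)/def2-SVP and -26.7 kcal/mol at B3LYP-D3(BJ)/def2-TZVP: a shift of -5.6 kcal/mol. Within the class, over 110 counted steps, the median shift is -5.9 kcal/mol, with eight of ten between -6.4 kcal/mol and -5.3 kcal/mol; this step, one of those counted, lies inside that span. For a further step of this class, take 5.9 kcal/mol off the value at B3LYP-D3(BJ)/def2-SVP, and the result estimates its reaction energy at B3LYP-D3(BJ)/def2-TZVP, give or take 0.6 kcal/mol (how far the span above reaches from its median); such a margin covers the move from one level to the other and says nothing of the error left at the second. This step by the rule: -21.1 kcal/mol less 5.9 kcal/mol comes to -27.0 kcal/mol; the value computed at B3LYP-D3(BJ)/def2-TZVP is -26.7 kcal/mol; the difference, 0.3 kcal/mol, is inside the margin.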